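A: Two bonds to name in `C[Si](C)(C)O/[CH:1]=[CH:4]/[O:8][CH2:6]/[CH:3]=[CH:2]/C>>C[Si](C)(C)O[C@H:1]([C@@H:2](C)[CH:3]=[CH2:6])[CH:4]=[O:8]`: C1-C2 forms and O8-C6 breaks.

B: And the bonds between those two?

A: C4-O8 rises to a double bond and C1-C4 drops to a single bond. C6-C3 rises to a double bond and C3-C2 drops to a single bond. C1 keeps its trimethylsilyloxy group and C2 its methyl group. As drawn, from left to right, this step is a Claisen-type [3,3]-sigmatropic rearrangement of an allyl vinyl or allyl aryl ether, sulfide or amine.

B: Where does the geometry come from?

A: The saddle point and the minima on both sides were optimised at B3LYP-D3(BJ)/def2-SVP in the gas phase. At the saddle point the reacting atoms form a ring of six atoms, a chair. Every other level is a single point on those geometries.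

B: Two questions, then. How high is the barrier at the level of the geometry, and how far does the number differ at each of the other levels?

A: Here the level is B3LYP-D3(BJ)/def2-SVP in the gas phase, energies are told in electronic energy and a barrier is measured from the reactant at its lowest located minimum, save where something else is named. The step has a barrier of 20.6 kcal/mol in electronic energy above the reactant at its lowest located minimum at B3LYP-D3(BJ)/def2-SVP in the gas phase.

B: And B3LYP-D3(BJ)/def2-TZVP?

A: That single point gives a barrier of 19.7 kcal/mol in electronic energy above the reactant at its lowest located minimum at B3LYP-D3(BJ)/def2-TZVP//B3LYP-D3(BJ)/def2-SVP in the gas phase.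

B: Now another functional, PBE0-D3(BJ)/def2-SVP.

A: Here the step shows a barrier of 23.8 kcal/mol in electronic energy above the reactant at its lowest located minimum at PBE0-D3(BJ)/def2-SVP//B3LYP-D3(BJ)/def2-SVP in the gas phase.

B: Then ωB97X-D/def2-SVP and ωB97X-D/6-311+G(d,p).

A: The calculation finds a barrier of 28.3 kcal/mol in electronic energy above the reactant at its lowest located minimum at ωB97X-D/def2-SVP//B3LYP-D3(BJ)/def2-SVP in the gas phase. For the other of that pair, the step has a barrier of 26.1 kcal/mol in electronic energy above the reactant at its lowest located minimum at ωB97X-D/6-311+G(d,p)//B3LYP-D3(BJ)/def2-SVP in the gas phase.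

B: Now the reaction energies, in the same order of levels.

A: We start from a -17.2 kcal/mol reaction energy in electronic energy between the reactant and the product, each at its lowest located minimum at B3LYP-D3(BJ)/def2-SVP in the gas phase. Next comes a -17.3 kcal/mol reaction energy in electronic energy between the reactant and the product, each at its lowest located minimum at B3LYP-D3(BJ)/def2-TZVP//B3LYP-D3(BJ)/def2-SVP in the gas phase. The third entry is a -17.7 kcal/mol reaction energy in electronic energy between the reactant and the product, each at its lowest located minimum at PBE0-D3(BJ)/def2-SVP//B3LYP-D3(BJ)/def2-SVP in the gas phase. Then there is a -19.0 kcal/mol reaction energy in electronic energy between the reactant and the product, each at its lowest located minimum at ωB97X-D/def2-SVP//B3LYP-D3(BJ)/def2-SVP in the gas phase. The last entry is a -20.6 kcal/mol reaction energy in electronic energy between the reactant and the product, each at its lowest located minimum at ωB97X-D/6-311+G(d,p)//B3LYP-D3(BJ)/def2-SVP in the gas phase.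

B: Back to the barriers. What is the shift against the level of the geometry, taken one level at a time?

A: Going from B3LYP-D3(BJ)/def2-SVP to B3LYP-D3(BJ)/def2-TZVP//B3LYP-D3(BJ)/def2-SVP, in electronic energy in the gas phase, moves the barrier, counted from the reactant at its lowest located minimum, by 0.9 kcal/mol: the two values count as about the same.

B: And the next one in line?

A: Going from B3LYP-D3(BJ)/def2-SVP to PBE0-D3(BJ)/def2-SVP//B3LYP-D3(BJ)/def2-SVP, in electronic energy in the gas phase, raises the barrier, counted from the reactant at its lowest located minimum, by 3.2 kcal/mol.

B: The remaining pair?

A: Going from B3LYP-D3(BJ)/def2-SVP to ωB97X-D/def2-SVP//B3LYP-D3(BJ)/def2-SVP, in electronic energy in the gas phase, raises the barrier, counted from the reactant at its lowest located minimum, by 7.7 kcal/mol. For the final level of the set, going from B3LYP-D3(BJ)/def2-SVP to ωB97X-D/6-311+G(d,p)//B3LYP-D3(BJ)/def2-SVP, in electronic energy in the gas phase, raises the barrier, counted from the reactant at its lowest located minimum, by 5.5 kcal/mol.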